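`[CoH:1]<-1(<-[C-]#[O+])(<-[P:4](c2ccccc2)(c2ccccc2)c2ccccc2)(<-[CH2:3]=[CH:2]1COC/C(C)=C/CC/C(=C/CO)C)<-[C-]#[O+]`

Next to the metal sit the hydrogen H1 and the alkene C2-C3, and C2 carries an ether chain that holds further alkenes and ends in an alcohol. Here is the whole step, start and end, for my notes: `[CoH:1]<-1(<-[C-]#[O+])(<-[P:4](c2ccccc2)(c2ccccc2)c2ccccc2)(<-[CH2:3]=[CH:2]1COC/C(C)=C/CC/C(=C/CO)C)<-[C-]#[O+]>>[Co:1](<-[C-]#[O+])([C@H:2](COC/C(=C/CC/C(=C/CO)C)C)[CH3:3])(<-[C-]#[O+])<-[P:4](c1ccccc1)(c1ccccc1)c1ccccc1`

At the start Co1 carries triphenylphosphine and two carbon monoxide ligands. Each carbonyl is bound to Co1 through its carbon, and P4 holds its phenyl rings. The step is a hydride shift from cobalt to the end carbon of a bound alkene. C3-H1 forms while Co1-H1 and Co1-C3 turn into an agostic contact. In the drawn end, C3 has become a methyl group on C2, and C2 stays on Co1 as an alkyl carbon with its ether chain attached. The coordinates and energies were computed with a neural network potential named OrbMol v2; OrbMol v2 was fitted to ωB97M-V/def2-TZVPD, and a small network taught at this level on similar steps corrected geometries and energies alike.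

Okay, what does the drawing leave open? Does H1 let go of the metal entirely once it reaches C3? It is not drawn, but at the end H1 and C3 are still held by Co1, an agostic contact. How does the alkene sit on the metal at the start? The alkene starts lined up with the bond from Co1 to H1. Where does the phosphine stand relative to the moving hydrogen? On Co1, P4 starts beside H1, and at the end it still stands beside H1. How many ligand arrangements went into the calculation? One arrangement of the ligands was computed. What about the alkenes further along the chain? No other reactive group of the molecule was tested. And which spin state applies? The complex was treated as a singlet at all three points.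

Now the geometry, hydrogen first, then the metal and its carbons, then the phosphine. C3-H1 runs from 1.64 Å at the saddle point to 1.16 Å after the step. Co1-H1 comes to 1.49 Å in the transition structure, against 1.47 Å before the step and 1.75 Å after the step. The angle Co1-H1-C3 is 85° in the transition state. At the transition state Co1-C3 comes to 2.11 Å; it is 2.20 Å before the step and 2.20 Å after the step. Co1-C2 is 2.08 Å in the transition state and 1.95 Å after the step. C2-C3 goes from 1.36 Å through 1.40 Å in the transition state to 1.50 Å. Co1-P4 measures 2.21 Å in the transition structure, against 2.18 Å before the step and 2.25 Å after the step.

Last come the energies, which I keep apart from the shapes in my notes. Gas-phase electronic energy is meant, counted from the starting minimum. The profile opens with a climb of 2.4 kcal/mol to the saddle point. One starting conformer underlies the barrier. The step ends 6.5 kcal/mol below its start. The same profile carries an activation barrier of 8.9 kcal/mol for the way back. Two caveats go in the margin before I move on. In one direction, forward or back, the barrier lies near the error of the method. The electronic energies include no zero-point energy, while a hydrogen moves in this step.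

Which carbon ends on cobalt was set by the drawing and not found by the calculation.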